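Look at the two molecules as drawn before you think of any energy. The diene `[CH2:5]=[CH:9]/[CH:1]=[CH:8]/C(F)(F)F` carries a trifluoromethyl group on C8, at one end of the four-carbon chain C8, C1, C9, C5, while the other end, C5, is a plain methylene. Its partner `[CH2:7]=[C:2](Br)C=O` has a bromine and an aldehyde group on C2, and C7 is again a bare methylene end. What has to happen? C5-C2 forms and C8-C7 forms, and a six-membered ring closes. Inside the old diene, C9-C1 rises to a double bond, while C5-C9 drops to a single bond, C1-C8 drops to a single bond and C2-C7 drops to a single bond. The reacting atoms form a ring of six atoms at the transition state, which is endo, with the diene s-cis.

Now you ask: how high is the barrier? You cannot answer before you have said which kind of energy you mean and from where you count. Here is the convention: barriers are counted from the separated molecules; unless something else is named they are given in electronic energy, in the gas phase, at ωB97M-V/def2-TZVP//B3LYP-D3(BJ)/def2-SVP. On those terms the saddle point stands for a barrier of 16.6 kcal/mol in electronic energy above the separated molecules at ωB97M-V/def2-TZVP//B3LYP-D3(BJ)/def2-SVP in the gas phase.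

What does the vibrational bookkeeping do to that figure? Take it one rung at a time. To begin with, going from electronic energy to electronic energy with zero-point energy at B3LYP-D3(BJ)/def2-SVP in the gas phase raises the barrier, counted from the separated molecules, by 1.6 kcal/mol. One rung on, going from electronic energy to enthalpy at B3LYP-D3(BJ)/def2-SVP in the gas phase moves the barrier, counted from the separated molecules, by 1.0 kcal/mol, which counts as about the same. Then comes the step that you feel: going from electronic energy to free energy (harmonic, 1 atm) at B3LYP-D3(BJ)/def2-SVP in the gas phase raises the barrier, counted from the separated molecules, by 15.1 kcal/mol. For the same saddle point the calculation then quotes a barrier of 31.7 kcal/mol in free energy (harmonic, 1 atm) above the separated molecules at ωB97M-V/def2-TZVP//B3LYP-D3(BJ)/def2-SVP in the gas phase.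

Which treatment do the softest vibrations get? In the treatment after Grimme, the entropy of each vibration is placed between that of a harmonic oscillator and that of a free rotor, closer to the rotor the softer the vibration is, while zero-point energy and enthalpy stay harmonic. With it you obtain a barrier of 32.5 kcal/mol in free energy (low modes after Grimme, 1 atm) above the separated molecules at ωB97M-V/def2-TZVP//B3LYP-D3(BJ)/def2-SVP in the gas phase.

And the standard state? Back with the harmonic treatment, you find a barrier of 29.8 kcal/mol in free energy (harmonic, 1 M) above the separated molecules at ωB97M-V/def2-TZVP//B3LYP-D3(BJ)/def2-SVP in the gas phase.

The remaining question is the starting point of the count. From where else can you count? The other choice yields a barrier of 19.1 kcal/mol in electronic energy above the complex of the two partners at ωB97M-V/def2-TZVP//B3LYP-D3(BJ)/def2-SVP in the gas phase. In free energy the same zero leads to a barrier of 23.3 kcal/mol in free energy (harmonic, 1 M) above the complex of the two partners at ωB97M-V/def2-TZVP//B3LYP-D3(BJ)/def2-SVP in the gas phase. How far apart do the two zeros lie at the level of the geometry? There, counted from the complex of the two partners the barrier in electronic energy at B3LYP-D3(BJ)/def2-SVP in the gas phase is 4.6 kcal/mol higher than counted from the separated molecules. The depth of the complex is no sharp number here: in a double-zeta basis close partners borrow each other's basis functions, and that lowers both the complex and the transition state by a few kcal/mol against the separated molecules.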